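One bond has to form and two have to break in `Cc1cc[c:1]([C:2](=[O:3])[N-:8][N+:6](C)(C)C)cc1>>Cc1cc[c:1]([N:8]=[C:2]=[O:3])cc1.C[N:6](C)C`: C1-N8 is the new bond, while C1-C2 and N8-N6 are lost. Let us read the left side slowly. The ring carbon C1 carries the carbonyl carbon C2, C2 carries O3 and the anionic nitrogen N8, and N8 is joined to N6, which bears three methyl groups and the positive charge. On the right side, C1 is bonded to N8, N8 is bonded to C2, and C2 still carries O3. C2-N8 rises to a double bond. N6 leaves with its three methyl groups as the neutral molecule `CN(C)C`, and everything else stays in `Cc1ccc(N=C=O)cc1`.

The step drawn here, read from left to right, is a Curtius-type rearrangement of an N-acyl aminimide, the carbon group passing from the acyl carbon to nitrogen as the tertiary amine leaves.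

Now we need structures to put energies on. The saddle point and the minima on both sides were optimised at B3LYP-D3(BJ)/def2-SVP in the gas phase, and every other level we write on the board is a single point on those geometries. How high is the barrier at the geometry's own level? How far does that number differ at each of the other levels? And what do the same levels give for the energy between the two ends of the path?

One convention for the board: unless something else is named, an energy here is an electronic energy at B3LYP-D3(BJ)/def2-SVP in the gas phase, and a barrier is counted from the minimum at the reactant end of the path.

We take the shifts in the barrier one name at a time, and we begin with the level that carries the same name as the geometry's own. Set against B3LYP-D3(BJ)/def2-SVP, B3LYP-D3(BJ)/6-31G(d)//B3LYP-D3(BJ)/def2-SVP lowers the barrier, counted from the minimum at the reactant end of the path, by 1.6 kcal/mol, both in electronic energy in the gas phase. Two levels on the board share another name and differ in basis set. Set against B3LYP-D3(BJ)/def2-SVP, M06-2X/6-311+G(d,p)//B3LYP-D3(BJ)/def2-SVP raises the barrier, counted from the minimum at the reactant end of the path, by 4.5 kcal/mol, both in electronic energy in the gas phase. For its partner with the other basis set, set against B3LYP-D3(BJ)/def2-SVP, M06-2X/6-31G(d)//B3LYP-D3(BJ)/def2-SVP raises the barrier, counted from the minimum at the reactant end of the path, by 5.6 kcal/mol, both in electronic energy in the gas phase. Two levels remain on our list. Set against B3LYP-D3(BJ)/def2-SVP, ωB97M-V/def2-TZVP//B3LYP-D3(BJ)/def2-SVP raises the barrier, counted from the minimum at the reactant end of the path, by 3.7 kcal/mol, both in electronic energy in the gas phase. And for the last name on the board, set against B3LYP-D3(BJ)/def2-SVP, ωB97X-D/6-311+G(d,p)//B3LYP-D3(BJ)/def2-SVP raises the barrier, counted from the minimum at the reactant end of the path, by 2.6 kcal/mol, both in electronic energy in the gas phase.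

Now the barriers themselves, in the same order, with the geometry's own level at the head of the list. On the geometries optimised at B3LYP-D3(BJ)/def2-SVP, the saddle point's and those of the minima on both sides, the barrier in electronic energy above the minimum at the reactant end of the path in the gas phase comes to 34.2 kcal/mol at B3LYP-D3(BJ)/def2-SVP, 32.6 kcal/mol at B3LYP-D3(BJ)/6-31G(d), 38.7 kcal/mol at M06-2X/6-311+G(d,p), 39.8 kcal/mol at M06-2X/6-31G(d), 37.9 kcal/mol at ωB97M-V/def2-TZVP and 36.8 kcal/mol at ωB97X-D/6-311+G(d,p).

What of the other end of the path? We start with a reaction energy of -27.4 kcal/mol in electronic energy between the minima at the two ends of the path at B3LYP-D3(BJ)/def2-SVP in the gas phase. Next on the board comes a reaction energy of -23.9 kcal/mol in electronic energy between the minima at the two ends of the path at B3LYP-D3(BJ)/6-31G(d)//B3LYP-D3(BJ)/def2-SVP in the gas phase. Then we write down a reaction energy of -22.6 kcal/mol in electronic energy between the minima at the two ends of the path at M06-2X/6-311+G(d,p)//B3LYP-D3(BJ)/def2-SVP in the gas phase, and beside it a reaction energy of -21.4 kcal/mol in electronic energy between the minima at the two ends of the path at M06-2X/6-31G(d)//B3LYP-D3(BJ)/def2-SVP in the gas phase. The two remaining entries are a reaction energy of -22.7 kcal/mol in electronic energy between the minima at the two ends of the path at ωB97M-V/def2-TZVP//B3LYP-D3(BJ)/def2-SVP in the gas phase and a reaction energy of -24.7 kcal/mol in electronic energy between the minima at the two ends of the path at ωB97X-D/6-311+G(d,p)//B3LYP-D3(BJ)/def2-SVP in the gas phase.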